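Read the groups off `COC(=O)c1ccc([C:7]#[C:2][CH2:9][O:1][S@@:4](C)=O)cc1>>COC(=O)c1ccc([C:7](=[C:2]=[CH2:9])[S@:4](C)(=O)=[O:1])cc1`. C7 is an alkyne carbon carrying a benzene ring, and a methyl ester group stands on that ring opposite the alkyne. C2, the other alkyne carbon, is joined to the methylene carbon C9. C9 holds O1, and O1 holds the sulfur S4, which also bears a methyl group and a second oxygen.

To reach the right-hand side, C7-S4 forms and C9-O1 breaks. C2-C9 rises to a double bond, and so does O1-S4. C7-C2 goes from triple to double as drawn. As drawn, from left to right, this step is a [2,3] rearrangement of a propargyl sulfinate to an allenyl sulfone.

The saddle point, where the reacting atoms form a ring of five atoms, and the minima on both sides were optimised at B3LYP-D3(BJ)/def2-SVP in the gas phase. Every other level here is a single point on those geometries. A paper usually hands a chemist one barrier at one level. How far does the number differ from level to level for this saddle point? Which way does each level move it? And what sign does the reaction energy take at each level?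

Barriers are counted from the reactant at its lowest located minimum; unless something else is named they are given in electronic energy, in the gas phase, at B3LYP-D3(BJ)/def2-SVP.

The shifts come before the barriers, one level at a time. Start with the level that has its own basis set: in electronic energy in the gas phase, the change from B3LYP-D3(BJ)/def2-SVP to B3LYP/6-31G(d)//B3LYP-D3(BJ)/def2-SVP raises the barrier, counted from the reactant at its lowest located minimum, by 1.6 kcal/mol (this shift includes the effect of dropping the dispersion correction). Going on to the next level, in electronic energy in the gas phase, the change from B3LYP-D3(BJ)/def2-SVP to M06-2X/def2-TZVP//B3LYP-D3(BJ)/def2-SVP lowers the barrier, counted from the reactant at its lowest located minimum, by 2.0 kcal/mol. The third level keeps the basis set of the geometry's own level, and here in electronic energy in the gas phase, the change from B3LYP-D3(BJ)/def2-SVP to PBE0-D3(BJ)/def2-SVP//B3LYP-D3(BJ)/def2-SVP lowers the barrier, counted from the reactant at its lowest located minimum, by 4.4 kcal/mol. The fourth keeps that basis set as well, and there in electronic energy in the gas phase, the change from B3LYP-D3(BJ)/def2-SVP to ωB97X-D/def2-SVP//B3LYP-D3(BJ)/def2-SVP moves the barrier, counted from the reactant at its lowest located minimum, by 0.7 kcal/mol, which counts as about the same.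

Now the barriers themselves, with the geometry's own level at the head of the line. For this one saddle point, the barrier in electronic energy above the reactant at its lowest located minimum in the gas phase, always with the saddle point and the minima on both sides as optimised at B3LYP-D3(BJ)/def2-SVP, comes to 33.5 kcal/mol at B3LYP-D3(BJ)/def2-SVP, 35.1 kcal/mol at B3LYP/6-31G(d), 31.5 kcal/mol at M06-2X/def2-TZVP, 29.1 kcal/mol at PBE0-D3(BJ)/def2-SVP and 34.2 kcal/mol at ωB97X-D/def2-SVP.

Next come the two ends of the step, the sulfinate set against the sulfone. The geometry's own level has a reaction energy in electronic energy between the separate, relaxed molecules of the two sides at B3LYP-D3(BJ)/def2-SVP in the gas phase that comes to 1.7 kcal/mol. Beside it stands a reaction energy in electronic energy between the separate, relaxed molecules of the two sides at B3LYP/6-31G(d)//B3LYP-D3(BJ)/def2-SVP in the gas phase that comes to 1.3 kcal/mol. The third entry is a reaction energy in electronic energy between the separate, relaxed molecules of the two sides at M06-2X/def2-TZVP//B3LYP-D3(BJ)/def2-SVP in the gas phase that comes to -7.5 kcal/mol. The fourth is a reaction energy in electronic energy between the separate, relaxed molecules of the two sides at PBE0-D3(BJ)/def2-SVP//B3LYP-D3(BJ)/def2-SVP in the gas phase that comes to -1.9 kcal/mol. The line closes with a reaction energy in electronic energy between the separate, relaxed molecules of the two sides at ωB97X-D/def2-SVP//B3LYP-D3(BJ)/def2-SVP in the gas phase that comes to 0.7 kcal/mol.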